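`C/C(OC(C)C)=[C:5]1/[CH2:7][C:1](=O)[O:2]1`

The question is which bonds change in the step drawn here and where that step stands in its class.

C5 is double-bonded, outside the ring, to a carbon carrying a methyl group and an isopropoxy group, C7 is a methylene carbon between C5 and C1, C1 bears a carbonyl oxygen, and O2 is the ring oxygen on C1 and C5, as drawn here: `C/C(OC(C)C)=[C:5]1/[CH2:7][C:1](=O)[O:2]1>>CC(OC(C)C)=[C:5]=[O:2].O=[C:1]=[CH2:7]`.

As drawn, from left to right, this step is a [2+2] cycloreversion of a 4-alkylidene beta-lactone to two ketenes.

The reactant `C/C(OC(C)C)=[C:5]1/[CH2:7][C:1](=O)[O:2]1` is a neutral lactone with a four-membered ring. One product, `CC(=[C:5]=[O:2])OC(C)C`, is a ketene in which C5 is the central carbon, O2 the oxygen, and the carbon with the methyl and isopropoxy groups the substituted end. The other product, `[CH2:7]=[C:1]=O`, is the parent ketene, with C1 as its central carbon, the carbonyl oxygen of the lactone as its oxygen, and C7 as its methylene end. Two ring bonds break, C7-C5 and C1-O2. On the product side, C7-C1 rises to a double bond, and O2-C5 rises to a double bond.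

The comparison is of electronic energies in the gas phase; the geometries come from B3LYP-D3(BJ)/def2-SVP and stay the same at both levels; a reaction energy is the difference between the separate, relaxed molecules of the two sides.

At B3LYP-D3(BJ)/def2-SVP this step's reaction energy is 37.7 kcal/mol; at B3LYP-D3(BJ)/def2-TZVP it is 31.2 kcal/mol: a shift of -6.5 kcal/mol.

Within the class, over 54 counted steps, shifts run from -7.4 kcal/mol to -6.0 kcal/mol in eight cases of ten, with a median of -6.3 kcal/mol; this step, one of those counted, lies inside that span.

With a further step of this class in hand, the reaction energy at B3LYP-D3(BJ)/def2-TZVP is estimated as the one at B3LYP-D3(BJ)/def2-SVP less 6.3 kcal/mol, give or take 1.1 kcal/mol, as far as that span reaches from the median; the margin tells how well the one level can stand in for the other in this class, not how accurate either is.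

For this step the rule yields 37.7 kcal/mol less 6.3 kcal/mol, that is 31.4 kcal/mol; the value computed at B3LYP-D3(BJ)/def2-TZVP is 31.2 kcal/mol, a gap of 0.2 kcal/mol, inside the margin. With the geometries unchanged, a better level, ωB97M-V/def2-TZVP, gives this step a reaction energy of +37.8 kcal/mol.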